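`C/[N:2]=[C:4](\c1ccoc1)[N-:1][N+:3]#[C:6]c1ccccc1`

One bond has to be made in this case, C6-N2, and the drawing shows none that breaks. The step as drawn is `C/[N:2]=[C:4](\c1ccoc1)[N-:1][N+:3]#[C:6]c1ccccc1>>C[n:2]1[c:4](-c2ccoc2)[n:1][n:3][c:6]1-c1ccccc1`. The step drawn here, read from left to right, is a ring closure of an N-imidoyl nitrile imine to a 4H-1,2,4-triazole.

In the reactant, N1 carries the formal negative charge and N3 the formal positive charge, and these two nitrogens are bonded to each other. N3 is joined to C6 by a triple bond, and C6 bears the phenyl ring. On the other side of N1 stands C4, which bears the furan ring and is joined to N2 by a double bond. N2 bears the methyl group. The open chain thus runs N2, C4, N1, N3, C6, and its two ends are the atoms that have to meet.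

The product has no formal charges. Its triazole ring has five atoms, three of them nitrogen, with the methyl group on a ring nitrogen and the phenyl and furan rings on the two ring carbons. As drawn in the reactant, C6-N3 is a triple bond, C4-N2 a double bond and N1-C4 a single bond. In the product, each of these stands in the ring.

The drawing leaves open what happens between these two structures, and for that the discussion turns to the computed path. Unless the sentence names something else, read every energy as electronic energy at B3LYP-D3(BJ)/def2-SVP in the gas phase and every barrier as measured from the minimum at the reactant end of the path. In the same way, bond orders are Wiberg bond orders in the IAO basis and charges are IAO charges.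

Where does the transition state lie? The transition state comes at 16% of the stretch of the path in which the bonds change. C6 and N2 are the atoms to look at, and in the calculation the point at 16% of the stretch of the path in which the bonds change has an electronic energy at B3LYP-D3(BJ)/def2-SVP in the gas phase of 4.5 kcal/mol above the minimum at the reactant end of the path, with 2.49 Å for C6-N2 (bond order 0.17).

How high is the barrier? The computed climb comes to a barrier of 4.5 kcal/mol at B3LYP-D3(BJ)/def2-SVP in the gas phase, in electronic energy, above the minimum at the reactant end of the path, and beside it stands a barrier of 3.9 kcal/mol at ωB97M-V/def2-TZVP//B3LYP-D3(BJ)/def2-SVP in the gas phase, in electronic energy, above the minimum at the reactant end of the path.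

Is the transition state early or late? Early or late is judged here by the bond order: the forming bond has come 11% of its way at the transition state (early under 40%, late over 60%), which makes it early; the place on the way, in per cent of the stretch, is a second measure. Along the path the bonds change in one stage.

Where on the stretch does the new bond pass the midpoint of its change? C6-N2 reaches half of its change at 57% of the stretch of the path in which the bonds change.

Then C6-N2 is the bond to look at: the point at 73% of the stretch of the path in which the bonds change has an electronic energy at B3LYP-D3(BJ)/def2-SVP in the gas phase of 15.7 kcal/mol below the minimum at the reactant end of the path, with 1.78 Å for C6-N2 (bond order 0.86). From the point at 73% of that stretch the energy has 39.5 kcal/mol yet to fall to the minimum at the product end of the path. For the whole step the calculation gives a reaction energy of -55.2 kcal/mol at B3LYP-D3(BJ)/def2-SVP in the gas phase, in electronic energy, between the minima at the two ends of the path. This step's reaction energy is better taken from ωB97M-V/def2-TZVP, which on the same geometries gives -63.2 kcal/mol.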